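On the board we have two open chains of six carbons that differ in one group. The nitro member is drawn as `O=[N+]([O-])/[C:2](=[CH:9]/[CH:5]=[CH2:6])[CH:1]=[CH2:8]>>O=[N+]([O-])[C:2]1=[CH:1][CH2:8][CH2:6][CH:5]=[CH:9]1`. Its chain runs C8, C1, C2, C9, C5, C6. C6-C8 forms, and the two ends of the chain close into a ring. At the substituted carbon itself, C9-C2 drops to a single bond and C2-C1 rises to a double bond; elsewhere in the chain, C1-C8 and C5-C6 drop to single bonds and C5-C9 rises to a double bond. The nitro group sits on C2, which bears neither end of the new bond; C1 stands between C2 and C8. The other member, `[CH2:6]=[CH:5]/[CH:9]=[C:2](\[CH:1]=[CH2:8])c1ccc(C(C)=O)cc1`, carries a 4-acetylphenyl group on that same C2, and nothing else differs.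

What can a group on C2 do to a bond forming between C6 and C8? From the structures one would expect its effect to come through conjugation with the chain. The forecaster reasoned that the nitro group would stabilise the delocalised ring of electrons at the transition state more than the open triene. The forecaster judged the 4-acetylphenyl group a weaker acceptor acting only through its aryl ring. It reasoned that this group would enjoy extended conjugation in the open triene and would lose part of that conjugation on twisting at the transition state. It expected that loss to raise the barrier relative to the nitro case. The forecaster expected the nitro member to have the lower barrier, and it guessed a size for the gap.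

The level is ωB97M-V/def2-TZVP//B3LYP-D3(BJ)/def2-SVP in the gas phase, the energies are given in electronic energy and a barrier is counted from the reactant at its lowest located minimum, unless something else is named. The blind forecast that the nitro member would have the lower barrier holds: the barrier in electronic energy above the reactant at its lowest located minimum at ωB97M-V/def2-TZVP//B3LYP-D3(BJ)/def2-SVP in the gas phase for the nitro member, 25.4 kcal/mol, is lower than that for the 4-acetylphenyl member, 29.2 kcal/mol. On the size of the gap, the blind forecast of 3.0 kcal/mol for the gap by which the nitro member would lie below the other, both barriers taken in electronic energy above the reactant at its lowest located minimum at ωB97M-V/def2-TZVP//B3LYP-D3(BJ)/def2-SVP in the gas phase, came out 0.8 kcal/mol too small, which counts as a hit. For the change of group on C2 as such, the barrier in electronic energy above the reactant at its lowest located minimum at ωB97M-V/def2-TZVP//B3LYP-D3(BJ)/def2-SVP in the gas phase of the nitro member lies 3.8 kcal/mol below that of the 4-acetylphenyl member.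

Now we go to the two transition states, with one convention on the board: bond orders are Wiberg bond orders in the IAO basis, at B3LYP-D3(BJ)/def2-SVP. We take the new bond and ask how far it has come in each member. The share of its change in bond order that C6-C8 has made at the transition state of the 4-acetylphenyl member, 41%, and that at the transition state of the nitro member, 40%, are about the same. Along the whole path, the transition state is central in both members.

Where does each step end? The nitro member arrives at `O=[N+]([O-])C1=CCCC=C1` and the other member arrives at `CC(=O)c1ccc(C2=CCCC=C2)cc1`. Comparing these two ends of the path, the reaction energy in electronic energy between the reactant and the product, each at its lowest located minimum at ωB97M-V/def2-TZVP//B3LYP-D3(BJ)/def2-SVP in the gas phase for the 4-acetylphenyl member, -21.0 kcal/mol, is higher than that for the nitro member, -24.3 kcal/mol.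

One more comparison stands on the board: the barrier in electronic energy above the reactant at its lowest located minimum at B3LYP-D3(BJ)/def2-SVP in the gas phase for the nitro member, 23.7 kcal/mol, is lower than that for the 4-acetylphenyl member, 26.6 kcal/mol.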